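The bonds to be made and broken can be read from the step as drawn: `C/[N:9]=[N+:3](\C)[N-:6]C(=O)CC#N.FC(F)[C:5]#[CH:4]>>C[N:9]1[N:3](C)[N:6](C(=O)CC#N)[CH:4]=[C:5]1C(F)F`. N9-C5 and N6-C4 are the two new bonds. N9-N3 drops to a single bond. C5-C4 is a triple bond on the left and a double bond on the right. No bond breaks outright, and every atom of both reactants ends up in the product.

On the left, N9 and N3 each carry a methyl group, and N6 carries an acyl group that ends in a cyano group. As drawn, N3 has a plus charge and N6 a minus charge. In the alkyne, C5 carries the difluoromethyl group and C4 its hydrogen. On the right, N9, N3, N6, C4 and C5 make up a ring of five atoms, and the formal charges are gone.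

The step drawn here, read from left to right, is a 1,3-dipolar cycloaddition of an azimine to an alkyne.

The saddle point and the minima on both sides were optimised at B3LYP-D3(BJ)/def2-SVP, and at the saddle point the reacting atoms form a ring of five atoms. Every other level here is a single point on those geometries. A chemist planning this step wants two numbers. How high is the barrier, and how much energy separates the two sides? And what happens to both numbers when the level changes?

Barriers are counted from the separated molecules; unless something else is named they are given in electronic energy, in the gas phase, at B3LYP-D3(BJ)/def2-SVP. The calculation gives a 2.5 kcal/mol barrier in electronic energy above the separated molecules at B3LYP-D3(BJ)/def2-SVP in the gas phase. Between starting materials and product stands a reaction energy in electronic energy between the separate, relaxed molecules of the two sides at B3LYP-D3(BJ)/def2-SVP in the gas phase that comes to -67.1 kcal/mol. These two are the reference for every shift below.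

The first single point has a different functional and a different basis set from the geometry's own. The step now shows a 6.7 kcal/mol barrier in electronic energy above the separated molecules at M06-2X/6-311+G(d,p)//B3LYP-D3(BJ)/def2-SVP in the gas phase. For the two sides there is a reaction energy in electronic energy between the separate, relaxed molecules of the two sides at M06-2X/6-311+G(d,p)//B3LYP-D3(BJ)/def2-SVP in the gas phase that comes to -64.8 kcal/mol. Going from B3LYP-D3(BJ)/def2-SVP to M06-2X/6-311+G(d,p)//B3LYP-D3(BJ)/def2-SVP, in electronic energy in the gas phase, raises the barrier, counted from the separated molecules, by 4.2 kcal/mol.

Next comes a level with the same basis set and another functional. Here the step has an 8.6 kcal/mol barrier in electronic energy above the separated molecules at ωB97X-D/6-311+G(d,p)//B3LYP-D3(BJ)/def2-SVP in the gas phase. The two sides are separated by a reaction energy in electronic energy between the separate, relaxed molecules of the two sides at ωB97X-D/6-311+G(d,p)//B3LYP-D3(BJ)/def2-SVP in the gas phase that comes to -65.7 kcal/mol. Going from B3LYP-D3(BJ)/def2-SVP to ωB97X-D/6-311+G(d,p)//B3LYP-D3(BJ)/def2-SVP, in electronic energy in the gas phase, raises the barrier, counted from the separated molecules, by 6.1 kcal/mol.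

What does a change of basis set alone do to this saddle point? The next level keeps that functional and changes the basis set. The step then has a 10.8 kcal/mol barrier in electronic energy above the separated molecules at ωB97X-D/def2-TZVP//B3LYP-D3(BJ)/def2-SVP in the gas phase. Across the reaction stands a reaction energy in electronic energy between the separate, relaxed molecules of the two sides at ωB97X-D/def2-TZVP//B3LYP-D3(BJ)/def2-SVP in the gas phase that comes to -63.9 kcal/mol. Going from B3LYP-D3(BJ)/def2-SVP to ωB97X-D/def2-TZVP//B3LYP-D3(BJ)/def2-SVP, in electronic energy in the gas phase, raises the barrier, counted from the separated molecules, by 8.3 kcal/mol.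

And with that basis set held, what does another functional give? The step comes out with an 8.4 kcal/mol barrier in electronic energy above the separated molecules at ωB97M-V/def2-TZVP//B3LYP-D3(BJ)/def2-SVP in the gas phase. The two sides stand apart by a reaction energy in electronic energy between the separate, relaxed molecules of the two sides at ωB97M-V/def2-TZVP//B3LYP-D3(BJ)/def2-SVP in the gas phase that comes to -64.8 kcal/mol. Going from B3LYP-D3(BJ)/def2-SVP to ωB97M-V/def2-TZVP//B3LYP-D3(BJ)/def2-SVP, in electronic energy in the gas phase, raises the barrier, counted from the separated molecules, by 6.0 kcal/mol.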